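Start with the drawing: `CC[C:9](C)=[N+:4]=[N-:1].c1coc(C[C:3]#[CH:5])n1>>CC[C@:9]1(C)[N:4]=[N:1][C:3](Cc2ncco2)=[CH:5]1`. What sits on the reacting atoms? The diazo carbon C9 carries an ethyl and a methyl group, and you will find the same diazo partner in both reactions. On the alkyne, C5 is the terminal carbon with its one hydrogen, while C3 carries a methylene. C9-C5 forms and N1-C3 forms, so a ring of five atoms closes.

Where is the one change? In the member drawn above, the methylene on C3 carries an oxazol-2-yl ring. In the fluoro member, whose alkyne is `[CH:5]#[C:3]CF`, that methylene carries a fluorine. Neither group sits on a reacting atom: each stands on the atom next to C3.

What would you make of this with only the structures in hand? The forecaster reasoned that the reaction would be governed by how well the alkyne accepts electron density from the dipole. It expected fluorine to pull density out of the triple bond. It judged the oxazol-2-yl ring to pull as well, but it thought the intervening methylene would dilute that effect. The forecaster concluded that the fluoro member would have the lower barrier, and it guessed a size for the gap between the two.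

The setting, unless another is named: electronic energy, ωB97M-V/def2-TZVP//B3LYP-D3(BJ)/def2-SVP, the gas phase, with a barrier measured from the separated molecules. The blind forecast that the fluoro member would have the lower barrier holds: the barrier in electronic energy above the separated molecules at ωB97M-V/def2-TZVP//B3LYP-D3(BJ)/def2-SVP in the gas phase for the oxazol-2-yl member, 11.2 kcal/mol, is higher than that for the fluoro member, 7.7 kcal/mol. As to the size of the gap, the blind forecast of 1.0 kcal/mol for the gap by which the fluoro member would lie below the other, both barriers taken in electronic energy above the separated molecules at ωB97M-V/def2-TZVP//B3LYP-D3(BJ)/def2-SVP in the gas phase, came out 2.5 kcal/mol too small. What does the change do to the barrier? The barrier in electronic energy above the separated molecules at ωB97M-V/def2-TZVP//B3LYP-D3(BJ)/def2-SVP in the gas phase of the oxazol-2-yl member lies 3.5 kcal/mol above that of the fluoro member.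

Now turn to the transition states. The methylene with the varied group stands on C3. The next bond to ask about is N1-C3. N1-C3 at the transition state of the fluoro member, 2.43 Å, is longer than that bond at the transition state of the oxazol-2-yl member, 2.38 Å. For what follows, the bond orders are of Wiberg's kind, in the IAO basis, at B3LYP-D3(BJ)/def2-SVP. What about C9-C5, and how far have the two forming bonds come? The two members are about the same in the C9-C5 distance and the mean share of their change in bond order that the two forming bonds have made, all at the transition state. The optimised structures have 2.25 Å for C9-C5 and 2.38 Å for N1-C3 at the transition state of the oxazol-2-yl member, and 2.22 Å for C9-C5 and 2.43 Å for N1-C3 at the transition state of the fluoro member.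

How evenly do the two bonds form? The calculation has a synchronicity of 0.83 at the transition state of the oxazol-2-yl member, and a synchronicity of 0.78 at the transition state of the fluoro member. Where on the path does the saddle point sit? The transition state is early in both members. And where does the step end? The reaction energy in electronic energy between the separate, relaxed molecules of the two sides at ωB97M-V/def2-TZVP//B3LYP-D3(BJ)/def2-SVP in the gas phase for the fluoro member, -62.6 kcal/mol, and that for the oxazol-2-yl member, -62.1 kcal/mol, are about the same. Finally, the barrier in electronic energy above the separated molecules at B3LYP-D3(BJ)/def2-SVP in the gas phase for the oxazol-2-yl member, 8.2 kcal/mol, is higher than that for the fluoro member, 4.7 kcal/mol.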